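Notes to self on the ring expansion `C[N:2]1C[CH:3]1[N:6]=[C:7]=O>>C[N:2]1C[CH:3]=[N:6][C:7]1=O`. What the forecaster could see: the two drawn structures, the list of bonds that change, the method and the medium. What it could not see: any computed length, energy or bond order.

Reading the drawing. In `C[N:2]1C[CH:3]1[N:6]=[C:7]=O` the methyl-bearing nitrogen N2 sits in a three-membered ring with C3, and C3 carries the isocyanate group through N6. In `C[N:2]1C[CH:3]=[N:6][C:7]1=O` N2 is bonded to the carbonyl carbon C7, and the ring as drawn has five members. N2-C7 forms. N2-C3 breaks. C3-N6 rises to a double bond, and C7-N6 drops to a single bond.

The forecaster reasoned that N2 would act as a nucleophile through its lone pair. It thought that C7 would be the electrophilic partner, and that only C3 and N6 separate the two atoms. The forecaster argued that N2-C3 should give way in the same motion as the new bond closes. For the barrier, the forecaster reasoned that N2 would have to approach the cumulated carbon at a badly bent angle. It reasoned that the ring bond would have to stretch while the electrons pass through a four-centre array. The chosen functional was expected to sit on the upper side of the range it had in mind. For the geometry, the forecaster assumed that addition would run ahead of ring opening, so it expected both distances to lie about midway between their end values. From that the forecaster concluded that the transition state would be central.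

Now the computed structure. The reacting atoms form a ring of four atoms at the saddle point, which has a single imaginary frequency of 503i cm-1. For the new bond the optimised geometry has N2-C7 at 1.61 Å at the transition state, on its way to N2-C7 at 1.38 Å at the product end of the path. On this distance, the blind forecast of 1.85 Å for N2-C7 at the transition state came out 0.24 Å too long. The ring bond starts with N2-C3 at 1.44 Å at the reactant end of the path, and the saddle point shows N2-C3 at 1.74 Å at the transition state. The forecast of 1.95 Å for N2-C3 came out 0.21 Å too long. In the imaginary mode, N2-C3 makes up 80% of the stretching of the two forming and breaking bonds in the imaginary mode.

How far have the bonds come? A convention to fix before going on: by bond order is meant the Wiberg bond order in the IAO basis, by charge the IAO charge, at B3LYP-D3(BJ)/def2-SVP. By that count, N2-C7 has made 61% of its change in bond order at the transition state, and N2-C3 has made 42% of its change in bond order. Averaged, on average the two forming and breaking bonds stand at 51% of their change in bond order. As to where the saddle point lies, the blind forecast that the transition state would be central holds: the saddle point is central. Also worth noting: along the path the bonds change in one stage.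

Energies. Convention for these: unless something else is named, an energy here is an electronic energy at M06-2X/def2-TZVP on geometries from B3LYP-D3(BJ)/def2-SVP in the gas phase, and a barrier is counted from the minimum at the reactant end of the path. The step as a whole has a reaction energy of -25.7 kcal/mol in electronic energy between the minima at the two ends of the path at M06-2X/def2-TZVP//B3LYP-D3(BJ)/def2-SVP in the gas phase. A check with another functional yields a barrier in electronic energy above the minimum at the reactant end of the path at ωB97M-V/def2-TZVP//B3LYP-D3(BJ)/def2-SVP in the gas phase that comes to 38.5 kcal/mol. The number to remember is a barrier in electronic energy above the minimum at the reactant end of the path at M06-2X/def2-TZVP//B3LYP-D3(BJ)/def2-SVP in the gas phase that comes to 41.9 kcal/mol. Against that value, the blind forecast of 31.0 kcal/mol for the barrier in electronic energy above the minimum at the reactant end of the path at M06-2X/def2-TZVP//B3LYP-D3(BJ)/def2-SVP in the gas phase came out 10.9 kcal/mol too low.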